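How far along its path does the saddle point of this step lie, and how does that stand among the other steps of its class?

Good question, and we can take it slowly, one molecule at a time. Begin at the reactant end of the path, before any bond has started to change. There the two molecules stand as drawn on the left of this reaction: `[CH2:1]=[O+:9][O-:7].CC[C:6](C)=[CH2:4]>>CC[C@@:6]1(C)[CH2:1][O:9][O:7][CH2:4]1`. The step drawn here, read from left to right, is a 1,3-dipolar cycloaddition of a carbonyl oxide to an alkene.

Look at the left-hand molecule. It is a chain of three heavy atoms: the carbon C1, the central oxygen O9 and the terminal oxygen O7. C1 is a methylene end, with two hydrogens and a double bond to O9, and it bears no other group. O9 carries the formal positive charge, and its two neighbours are C1 and O7. O7 carries the formal negative charge and has O9 as its only neighbour.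

Now the alkene. Its double bond runs between C6 and C4. C4 is a methylene end, with two hydrogens and C6 as its only heavy neighbour. C6 bears no hydrogen. It carries a methyl group and an ethyl group, so the two ends of the double bond differ. The three carbon neighbours of C6 are C4, the methyl carbon and the methylene carbon of the ethyl group.

Read across the arrow next. Two bonds form between the molecules. C1-C6 forms, joining the carbon of the carbonyl oxide to the alkene carbon that bears the two groups. O7-C4 forms, joining the terminal oxygen to the methylene end of the alkene. C1-O9 drops to a single bond. C6-C4 drops to a single bond.

The product has a five-membered ring with no double bond and no formal charge. Walking round it we meet C6, C1, O9, O7 and C4, and then C6 again. The two oxygens stand next to each other in the ring, each between a ring oxygen and a ring carbon. C1 and C4 are both ring methylene carbons, and C6 keeps its methyl and ethyl groups. The pair to follow along the path is the pair of new bonds, C1-C6 and O7-C4.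

How far a bond has come means the share that it has made of its change in Wiberg bond order between the path's two ends; energies are electronic, at B3LYP-D3(BJ)/def2-SVP, in the gas phase, counted from the complex of the two partners. The barrier comes to 3.7 kcal/mol, the reaction energy to -57.9 kcal/mol. At the saddle point C1-C6 measures 2.39 Å (bond order 0.22) and O7-C4 measures 2.42 Å (bond order 0.20). On the mean the two forming bonds have come 21% of their way at the saddle point; the 97 steps of its class computed alike show a median of 21%, eight of ten between 17% and 27%: this step lies inside that span. Up to a reaction energy of -52.6 kcal/mol, their median, these steps make up the more downhill half, with saddle points at a median of 20%; the other half at 25%: in this class the bonds have come less far at the saddle points of the more downhill steps; this step is of the more downhill half. Its class beside two others computed alike, in the order of their median reaction energies; each gives that median and the median of how far the bonds have come at the saddle points: this step's class, 97 steps: -52.6 kcal/mol, 21%; a hetero-Diels-Alder reaction of a diene with a heterodienophile, 617 steps: -15.4 kcal/mol, 43%; an electrocyclic ring opening of a cyclobutene, 210 steps: -9.5 kcal/mol, 45%. On a next step of this step's class allow for 6 points to either side of the class's median: eight of ten or more of its steps lie within that; less far the more downhill that next step is.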